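In `C[C:6](=[N:5]/N)/[CH:3]=[CH:1]/O>>C[C:6]1=[CH:3][C@H:1](O)[N:5]1N`, the reacting atoms N5, C6, C3 and C1 form an unbranched chain that carries an amino group on N5, a methyl group on C6, one hydrogen on C3, and a hydroxyl group and one hydrogen on C1. In this step, as in every member of its class, a carbon-nitrogen bond forms, a carbon-carbon single bond becomes a double bond, a carbon-carbon double bond becomes a single bond and a carbon-nitrogen double bond becomes a single bond; the members are steps that start from one molecule, all from a public data set and recomputed here. Of a structure only the changing bonds, and which of them have an atom in common, decide on membership; 9 non-hydrogen atoms is the largest member's size. The reactant `C[C:6](/[CH:3]=[CH:1]/O)=[N:5]/N` is a hydrazone in which C6, the former carbonyl carbon, bears an arm that ends in an enol. C6 links the two double bonds of the chain, C6-N5 and C1-C3, and N5 and C1 stand at the two ends of the chain. N5 bears no hydrogen: its neighbours are C6 and the amino nitrogen. The new bond C1-N5 forms between these two ends. C1-C3 drops to a single bond, C6-C3 rises to a double bond, and C6-N5 drops to a single bond. The product `C[C:6]1=[CH:3][C@H:1](O)[N:5]1N` is a four-membered ring of C1, C3, C6 and N5; C1 is now a stereocentre bearing hydrogen, hydroxyl, C3 and N5, and N5 is an amine nitrogen with three single bonds, to C1, C6 and the amino nitrogen. Both barriers count from the minimum at the reactant end of the path, at B3LYP-D3(BJ)/def2-SVP in the gas phase, with geometries and harmonic frequencies of that level; in this class one molecule passes through the saddle point. No vibration is ever at rest; what all of them keep at absolute zero is the zero-point energy, and its change enters the barrier. This step's barrier: 57.9 kcal/mol in electronic energy, 56.2 kcal/mol with zero-point energy; the correction is -1.7 kcal/mol. Over 212 counted steps of the class: a median correction of -1.3 kcal/mol, -2.0 kcal/mol to -0.8 kcal/mol for four in five; this step's correction lies inside that range. The rule to carry over: electronic barrier less 1.3 kcal/mol gives the barrier with zero-point energy, within 0.7 kcal/mol for at least four in five counted steps. 57.9 kcal/mol less 1.3 kcal/mol leaves 56.6 kcal/mol; computed: 56.2 kcal/mol; the gap, 0.4 kcal/mol, lies inside the margin.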